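At the reactant end of the path the molecule is an open chain attached to a pyridine ring, and no bond has started to change. The reaction as drawn is `c1ccc([C:5]#[N+:3][N-:8][CH:1]=[CH2:2])nc1>>c1ccc([C:5]2=[N:3][N:8]=[CH:1][CH2:2]2)nc1`. C5 carries the pyridine ring, at the ring carbon next to the ring nitrogen, and is drawn with a triple bond to N3, which bears a positive charge. N3 is joined to N8, which bears a negative charge. N8 is joined to C1 of a vinyl group, and C2 is the methylene end of that group. As drawn, from left to right, this step is a 1,5-electrocyclisation of an N-vinyl nitrile imine.

The product is drawn as a five-membered ring of three carbons and two nitrogens, with the pyridine ring as its substituent, and it carries no formal charges. All five ring atoms already stand in the chain of the reactant, so a single new bond is enough to close the ring. That bond is C5-C2, and it forms between the carbon that carries the pyridine ring and the methylene end of the vinyl group. In the drawing, C5-N3 drops to a double bond, N8-C1 rises to a double bond and C1-C2 drops to a single bond. N8-N3 is drawn single on both sides. The hydrogens stay on the carbons that hold them in the reactant, and the pyridine ring is drawn alike on both sides.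

The level is B3LYP-D3(BJ)/def2-SVP in the gas phase and the energies are given in electronic energy, unless something else is named; a barrier is counted from the minimum at the reactant end of the path. The bond orders are of Wiberg's kind, in the IAO basis. C5 and C2 are the two atoms to look at along the path. 4% into the stretch of the path in which the bonds change, the electronic energy at B3LYP-D3(BJ)/def2-SVP in the gas phase stands at 14.0 kcal/mol above the minimum at the reactant end of the path; C5-C2 is 2.64 Å long (bond order 0.13).

How high is the barrier between the open chain and the ring? The calculation finds a barrier in electronic energy above the minimum at the reactant end of the path at B3LYP-D3(BJ)/def2-SVP in the gas phase that comes to 18.1 kcal/mol. Beside it stands a barrier in electronic energy above the minimum at the reactant end of the path at ωB97M-V/def2-TZVP//B3LYP-D3(BJ)/def2-SVP in the gas phase that comes to 14.2 kcal/mol.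

Where on the path does the transition state lie? The transition state comes at 31% of the stretch of the path in which the bonds change. And how far has the bond change come there? Judged by how far the bond change has come at the transition state, 26% (under 40% early, over 60% late), the transition state is early; the per cent of the stretch says where it lies on the way, which is another measure. The path has a single stage.

At what point of the stretch is C5-C2 half changed? C5-C2 is half changed at 49% of the stretch of the path in which the bonds change. C5 and C2 are again the atoms to look at there. 49% into the stretch of the path in which the bonds change, the electronic energy at B3LYP-D3(BJ)/def2-SVP in the gas phase stands at 14.3 kcal/mol above the minimum at the reactant end of the path; C5-C2 is 2.18 Å long (bond order 0.54). The point at 49% of that stretch is not the path's end: its energy stands 55.2 kcal/mol above the minimum at the product end of the path. The step has a reaction energy in electronic energy between the minima at the two ends of the path at B3LYP-D3(BJ)/def2-SVP in the gas phase that comes to -40.9 kcal/mol. B3LYP-D3(BJ)/def2-SVP puts this step's reaction energy too high: on the same geometries ωB97M-V/def2-TZVP gives -53.0 kcal/mol.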